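I start with the forecaster's first look at the structures: `CC(=O)/[CH:4]=[N+:9](\C)[CH2-:5].COC[CH:6]=[CH2:3]>>COC[C@@H:6]1[C@H:4](C(C)=O)[N:9](C)[CH2:5][CH2:3]1`. The forecaster thought that the two carbon ends of this dipole would react unlike each other.

The step drawn here, read from left to right, is a 1,3-dipolar cycloaddition of an azomethine ylide to an alkene. Partner A is `[CH2-:5]/[N+:9](C)=[CH:4]/C(C)=O`, which bears C4, C5 and N9, and partner B is `[CH2:3]=[CH:6]COC`, which bears C3 and C6.

I read the drawing now, one atom at a time. C4 carries the acetyl group. C5 is a bare methylene. C6 carries the methoxymethyl group. C3 is a terminal methylene. C4-C6 forms and C5-C3 forms. C6-C3 drops to a single bond, and so does C4-N9. The product holds a five-membered ring with one nitrogen in it. That much I can commit to from the drawing alone.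

Now I follow the forecaster's line. The forecaster reasoned that the acetyl group would spread out part of the negative charge at C4. The forecaster argued that this should make C4 the less nucleophilic end. C5 was thought to be the most electron-rich end. The forecaster judged the alkene to be essentially unactivated. It reasoned that the methoxymethyl group would be a weak donor at most. The forecaster concluded that the ylide should act as the nucleophile. From this the forecaster expected C5-C3 to be the shorter contact at the transition state. It expected C4-C6 to be the longer one. The forecaster reasoned that the acetyl group would stabilize the ylide. It argued that the plain alkene should offer no help. It reasoned that both effects would keep the barrier up. The forecaster pictured both forming bonds still long at the transition state. It concluded that the ring would be still open and the transition state reactant-like and early.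

Now I turn to the calculation. Along the path the bonds change in one stage. The transition state here is endo, with the acetyl carbonyl group s-cis to the C4-N9 double bond. I take one contact at a time.

The optimised structure has C5-C3 measuring 2.26 Å at the transition state. The forecast of 2.18 Å for C5-C3 proved 0.08 Å too short, which counts as a hit.

I move to the other contact. In the calculation I find C4-C6 measuring 2.54 Å. On this bond, the forecast of 2.40 Å for C4-C6 proved 0.14 Å too short, which counts as a hit.

I set the two side by side. C4-C6 at the transition state, 2.54 Å, is longer than C5-C3, 2.26 Å. The finished ring has C5-C3 measuring 1.55 Å at the product end of the path and C4-C6 measuring 1.58 Å.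

Distances give me one view. Bond orders give me another, and I need their convention. The charges are IAO charges and the bond orders are of Wiberg's kind, in the IAO basis, at B3LYP-D3(BJ)/def2-SVP. The computed structure carries C4-C6 with a bond order of 0.23 at the transition state and C5-C3 with a bond order of 0.34. Two bonds already present belong in the account as well. Here I note C6-C3 with a bond order of 1.61 and C5-N9 with a bond order of 1.36.

How far have the forming bonds come? C4-C6 has covered 24% of the way to its product bond order, and C5-C3 has covered 33% of the way to its product bond order. The two forming bonds have made 28% of their change in bond order on average. As for the look of the saddle point, the blind forecast that the transition state would be early holds: this is an early transition state.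

What do the frontier orbitals offer? I line up the HOMO of partner A at -5.2 eV at B3LYP-D3(BJ)/def2-SVP and the LUMO of partner A at -1.5 eV at B3LYP-D3(BJ)/def2-SVP. Beside them stand the HOMO of partner B at -7.0 eV at B3LYP-D3(BJ)/def2-SVP and the LUMO of partner B at 0.1 eV at B3LYP-D3(BJ)/def2-SVP. The gap from the HOMO of partner A to the LUMO of partner B at B3LYP-D3(BJ)/def2-SVP, 5.3 eV, and the gap from the HOMO of partner B to the LUMO of partner A at B3LYP-D3(BJ)/def2-SVP, 5.5 eV, are about the same.

Now I need energies, and I fix their terms. The level is B3LYP-D3(BJ)/def2-TZVP//B3LYP-D3(BJ)/def2-SVP in the gas phase, the energies are given in electronic energy and a barrier is counted from the separated molecules, unless something else is named.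

What does it cost to bend each partner into its saddle-point shape? I see an electronic distortion energy of partner A of 9.1 kcal/mol at B3LYP-D3(BJ)/def2-SVP in the gas phase. Its counterpart is an electronic distortion energy of partner B of 7.9 kcal/mol at B3LYP-D3(BJ)/def2-SVP in the gas phase. Against these stands an electronic interaction energy of -19.6 kcal/mol between the two distorted partners at the transition state at B3LYP-D3(BJ)/def2-SVP in the gas phase.

For the whole step I note a -47.8 kcal/mol reaction energy between the separate, relaxed molecules of the two sides, in electronic energy at B3LYP-D3(BJ)/def2-TZVP//B3LYP-D3(BJ)/def2-SVP in the gas phase.

One number remains, the climb itself, and here I find a barrier that comes to 2.1 kcal/mol above the separated molecules, in electronic energy at B3LYP-D3(BJ)/def2-TZVP//B3LYP-D3(BJ)/def2-SVP in the gas phase. The blind forecast of 14.0 kcal/mol for the barrier in electronic energy above the separated molecules at B3LYP-D3(BJ)/def2-TZVP//B3LYP-D3(BJ)/def2-SVP in the gas phase proved 11.9 kcal/mol too high. With the geometries unchanged, a better level, ωB97M-V/def2-TZVP, gives this step a reaction energy of -61.6 kcal/mol.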